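The forecaster could see the drawn structures, the list of bonds that change, and the method to be used; it could see no energy, no distance and no bond order from the calculation. The reactant is `OCC[C@H]1[CH2:5][O:7]1`, a three-membered ring of two carbons and one oxygen that carries a hydroxyethyl chain on one ring carbon. The other ring carbon, C5, bears two hydrogens, H5a and H5b, and is bonded to the ring oxygen O7. In the labelled form the step reads `OCC[C@@H]1[O:7][CH2:5]1>>[H][H].OCC[C@@H]1[O+:7]=[C-:5]1`. C5-H5a breaks, C5-H5b breaks, and H5a-H5b forms, so that a hydrogen molecule leaves from a single carbon. The three reacting atoms C5, H5a and H5b make up a ring of three atoms at the transition state. In the product `OCC[C@H]1[C-:5]=[O+:7]1` the carbon C5 keeps two ring bonds and is drawn with a negative formal charge next to a positively charged O7.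

The forecaster reasoned that two carbon-hydrogen bonds would be given up while only one bond between hydrogens is won. It thought that the carbon left behind would be short of electrons. The forecaster held that the neighbouring oxygen could help by lending a lone pair, but it mistakenly expected the small ring to align the orbitals poorly for that; in fact the ring holds the oxygen's p-type lone pair parallel to the empty p orbital left on C5. The forecaster assumed that the hydroxyethyl chain would play no part. From this balance it expected a very costly and strongly endothermic step. The forecaster concluded that the transition state would be late and product-like. The two hydrogens should then already stand close to each other, a little beyond the length of a free hydrogen molecule. The forecaster pictured an unsymmetrical departure, and it guessed that C5-H5b would be the strongly stretched bond while C5-H5a would stay shorter.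

The geometry comes before the energy. The calculation gives a C5-H5a distance of 1.10 Å at the reactant end of the path and a C5-H5b distance of 1.10 Å. At the saddle point it finds 1.01 Å for H5a-H5b and 1.19 Å for C5-H5a and 1.67 Å for C5-H5b at the transition state, and for the free hydrogen molecule it gives an H5a-H5b distance of 0.76 Å at the product end of the path. On the two bonds from carbon to hydrogen, C5-H5b at the transition state, 1.67 Å, is longer than C5-H5a, 1.19 Å. A word on definitions is needed for the electronic side: the bond orders are of Wiberg's kind, in the IAO basis and the charges are IAO charges, at B3LYP-D3(BJ)/def2-SVP. By this measure, the bond order of C5-H5a at the transition state, 0.65, and that of C5-H5b, 0.61, are about the same. The new bond shows an H5a-H5b bond order of 0.27 at the transition state, and the ring bond to oxygen shows a C5-O7 bond order of 1.13. According to the calculation, on average the three forming and breaking bonds stand at 32% of their change in bond order. The charges distinguish the two hydrogens: the calculation gives a charge of 0.20 e on H5a and a charge of -0.02 e on H5b. As for the course of the reaction, the path runs in one stage.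

For the energies a convention is set: the level is ωB97M-V/def2-TZVP//B3LYP-D3(BJ)/def2-SVP in the gas phase and the energies are given in electronic energy, unless something else is named; a barrier is counted from the minimum at the reactant end of the path. The calculation gives a barrier of 95.2 kcal/mol in electronic energy above the minimum at the reactant end of the path at ωB97M-V/def2-TZVP//B3LYP-D3(BJ)/def2-SVP in the gas phase. For the whole step it gives a reaction energy of 71.2 kcal/mol in electronic energy between the minima at the two ends of the path at ωB97M-V/def2-TZVP//B3LYP-D3(BJ)/def2-SVP in the gas phase.

The guesses can now be taken one at a time. On the energy, the blind forecast of 89.0 kcal/mol for the barrier in electronic energy above the minimum at the reactant end of the path at ωB97M-V/def2-TZVP//B3LYP-D3(BJ)/def2-SVP in the gas phase came out 6.2 kcal/mol too low. On the distance between the two hydrogens, the blind forecast of 0.95 Å for H5a-H5b at the transition state came out 0.06 Å too short, which counts as a hit. On the stretched bond from carbon, the forecast of 1.60 Å for C5-H5b came out 0.07 Å too short, which counts as a hit. On the place of the saddle point along the path, the blind forecast that the transition state would be late does not hold: the saddle point is early.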